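What meets what has to be settled at the outset: `CCC[C:4]#[N+:8][S-:1].C/[CH:5]=[CH:3]\C=O>>CCC[C:4]1=[N:8][S:1][C@@H:3](C=O)[C@H:5]1C`. The forecaster thought of the sulfur-bearing molecule as a fragile, high-energy species, and it expected the addition across the carbon-carbon double bond to be strongly exothermic.

As drawn, from left to right, this step is a 1,3-dipolar cycloaddition of a nitrile sulfide to an alkene. The two molecules are easily told apart: partner A is `CCC[C:4]#[N+:8][S-:1]`, which bears S1, C4 and N8, and partner B is `C/[CH:5]=[CH:3]\C=O`, which bears C3 and C5. In the drawing, C4 carries the propyl chain and S1 sits on N8. C3 carries the aldehyde group and C5 carries the methyl group. Two bonds must form, C4-C5 and S1-C3, while C5-C3 drops to a single bond and C4-N8 drops from a triple to a double bond. The product holds a five-membered ring.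

What can be inferred from the structures alone? The forecaster judged partner B to be electron-poor through its aldehyde group. It reasoned that partner A would react as an electron-rich dipole through its own occupied orbital. The forecaster reasoned that large sulfur would form a long bond, and it thought the carbon-carbon contact would carry most of the charge transfer. So C4-C5 was expected to be fairly advanced and S1-C3 to remain quite long at the saddle point. The forecaster reasoned that a fragile reactant and a strongly exothermic addition would put the transition state early. The height of the barrier above the prereactive complex should come from the same reasoning.

Each of these claims needs a number. Is there a saddle point to speak of, and what kind of path runs through it? The calculation locates one with a single imaginary frequency of 325i cm-1, and along the path the bonds change in one stage.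

How long are the two contacts there? The optimised structure has C4-C5 measuring 2.18 Å at the transition state. The forecast of 2.20 Å for C4-C5 was 0.02 Å too long, which counts as a hit. For scale, the path ends with C4-C5 measuring 1.53 Å at the product end of the path.

The sulfur contact needs the same two readings. The saddle point has S1-C3 measuring 2.79 Å at the transition state. The forecast of 2.62 Å for S1-C3 was 0.17 Å too short. The path then ends with S1-C3 measuring 1.87 Å at the product end of the path.

What moves in the crossing itself? Of the stretching of the two forming bonds in the imaginary mode, C4-C5 makes up 79%, and of the stretching of the two forming bonds in the imaginary mode, S1-C3 makes up 21%.

A distance says nothing directly about how much bonding exists, and that calls for another measure. By bond order is meant the Wiberg bond order in the IAO basis, by charge the IAO charge, at B3LYP-D3(BJ)/def2-SVP. The two new contacts show a bond order of 0.32 for C4-C5 at the transition state and a bond order of 0.20 for S1-C3. The two bonds of the reacting pi systems need checking as well, and the saddle point has a bond order of 2.16 for C4-N8 and a bond order of 1.53 for C5-C3.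

How far along the way does that amount to? C4-C5 has covered 33% of the way to its product bond order, and S1-C3 has covered 22% of the way to its product bond order. The two forming bonds have made 27% of their change in bond order on average. As for where the saddle point sits on the path, the blind forecast that the transition state would be early holds: the saddle point is early.

Which way does charge go between the two molecules? Partner A has given up 0.10 e of charge at the transition state, and partner B has taken up 0.10 e of charge at the transition state. Where in partner A does it show? The path starts with S1 with a charge of -0.14 e at the reactant end of the path, and the saddle point has S1 with a charge of 0.05 e at the transition state. On the other side of the new carbon contact, the path starts with C5 with a charge of -0.06 e at the reactant end of the path, and the saddle point has C5 with a charge of -0.11 e at the transition state.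

Which pair of frontier orbitals stands nearer? The two levels to set side by side are the HOMO of partner A at -5.7 eV at B3LYP-D3(BJ)/def2-SVP and the LUMO of partner B at -1.9 eV at B3LYP-D3(BJ)/def2-SVP. The gap from the HOMO of partner B to the LUMO of partner A at B3LYP-D3(BJ)/def2-SVP, 6.6 eV, is larger than the gap from the HOMO of partner A to the LUMO of partner B at B3LYP-D3(BJ)/def2-SVP, 3.8 eV.

What remains is the cost of getting there, and for that the terms have to be fixed. Energies are given in electronic energy at ωB97M-V/def2-TZVP//B3LYP-D3(BJ)/def2-SVP in the gas phase, unless something else is named, and a barrier is counted from the complex of the two partners. What does it take to bend each molecule into its shape at the saddle point? The electronic distortion energy of partner B at B3LYP-D3(BJ)/def2-SVP in the gas phase, 5.6 kcal/mol, is smaller than that of partner A, 13.6 kcal/mol. Against that cost stands an electronic interaction energy of -17.3 kcal/mol between the two distorted partners at the transition state at B3LYP-D3(BJ)/def2-SVP in the gas phase.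

And what does the whole step deliver? The calculation closes the path with a reaction energy of -39.6 kcal/mol in electronic energy between the minima at the two ends of the path at ωB97M-V/def2-TZVP//B3LYP-D3(BJ)/def2-SVP in the gas phase.

One number is still open, the height of the pass itself. The computed path has a 15.3 kcal/mol barrier in electronic energy above the complex of the two partners at ωB97M-V/def2-TZVP//B3LYP-D3(BJ)/def2-SVP in the gas phase. The blind forecast of 12.0 kcal/mol for the barrier in electronic energy above the complex of the two partners at ωB97M-V/def2-TZVP//B3LYP-D3(BJ)/def2-SVP in the gas phase was 3.3 kcal/mol too low.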